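Student: Given `C[Se@:5](=[O:8])[CH2:2][CH2:7]C1CC1>>C[Se:5][OH:8].C1CC1[CH:7]=[CH2:2]`, how high is the barrier, and what does the transition state look like?

Tutor: On seeing these structures, the forecaster thought that the polarized selenium-oxygen unit would make O8 a good internal base. Let us slow down and read the drawing with the same eyes, using nothing but the structures. As drawn, from left to right, this step is a selenoxide syn elimination. On the left, Se5 carries a methyl group and O8, and it is bonded to C2. C2 is a methylene carbon joined to C7, and C7 carries H7 and a cyclopropyl ring. On the right, the three-membered ring is still there, now attached to the alkene, and the selenium product keeps its methyl group. As drawn, H7-O8 forms. H7-C7 breaks, and C2-Se5 breaks. C7-C2 rises to a double bond, and Se5-O8 drops to a single bond.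

Now back to the reasoning from the structures alone. The forecaster reasoned that C2-Se5 would be long and weak next to its sulfur counterpart. It also expected the cyclopropyl ring on C7 to stabilize the developing double bond by donating electron density. The forecaster thought that H7 would come off C7 relatively easily. These features were expected to keep the barrier down, and the forecaster guessed a number for it. For the geometry, the forecaster pictured H7 roughly midway between C7 and O8, and it guessed a length for each of those two bonds. It expected C2-Se5 to be stretched but unbroken. The forecaster judged that H7-O8 would be about as advanced as the loss of H7-C7, and it concluded that the transition state would be central.

Keep those thoughts in mind, and let us take the calculation one question at a time. Begin with H7 and the bond it leaves. The optimised reactant has H7-C7 at 1.10 Å at the reactant end of the path. Next comes H7-C7 at 1.32 Å at the transition state. The forecast of 1.35 Å for H7-C7 was 0.03 Å too long, which counts as a hit. Turn now to the oxygen side, where the calculation places H7-O8 at 1.30 Å. The forecast of 1.30 Å for H7-O8 was exactly right, which counts as a hit. The bond between carbon and selenium goes from C2-Se5 at 2.00 Å at the reactant end of the path to C2-Se5 at 2.49 Å at the transition state.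

What does all this cost in energy? Unless something else is named, an energy here is an electronic energy at ωB97M-V/def2-TZVP on geometries from B3LYP-D3(BJ)/def2-SVP in the gas phase, and a barrier is counted from the minimum at the reactant end of the path. The calculation sets the overall balance of the step at a reaction energy of -2.4 kcal/mol in electronic energy between the minima at the two ends of the path at ωB97M-V/def2-TZVP//B3LYP-D3(BJ)/def2-SVP in the gas phase. The climb itself comes out as a barrier in electronic energy above the minimum at the reactant end of the path at ωB97M-V/def2-TZVP//B3LYP-D3(BJ)/def2-SVP in the gas phase that comes to 27.3 kcal/mol. The blind forecast of 17.0 kcal/mol for the barrier in electronic energy above the minimum at the reactant end of the path at ωB97M-V/def2-TZVP//B3LYP-D3(BJ)/def2-SVP in the gas phase was 10.3 kcal/mol too low.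

That leaves your second question, the look of the transition state, and for that we need to ask how far each bond has come. Charges are IAO charges and bond orders are Wiberg bond orders in the IAO basis, at B3LYP-D3(BJ)/def2-SVP. The bonds drawn as forming and breaking show an H7-O8 bond order of 0.40 at the transition state, an H7-C7 bond order of 0.49 and a C2-Se5 bond order of 0.46. Beside them stands a C7-C2 bond order of 1.34.

The charges are worth a look as well. The selenium and oxygen pair begins with Se5 with a charge of 1.09 e at the reactant end of the path beside O8 with a charge of -0.89 e. It continues with Se5 with a charge of 0.70 e at the transition state beside O8 with a charge of -0.71 e. The hydrogen in transit starts as H7 with a charge of 0.14 e at the reactant end of the path and appears next as H7 with a charge of 0.22 e at the transition state.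

Now put the bond orders on a common scale. H7-O8 has covered 48% of the way to its product bond order; H7-C7 has covered 49% of the way to its product bond order; C2-Se5 has covered 46% of the way to its product bond order. On average the three forming and breaking bonds stand at 48% of their change in bond order. The calculation also gives a synchronicity of 0.99 at the transition state. The path has a single stage. The blind forecast that the transition state would be central holds: the transition state is central.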